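Student: How high is the barrier when this alcohol passes two hydrogens straight to this imine?

Tutor: Good question, and the drawing is the place to begin: `Brc1ccc([CH2:1][OH:7])cc1.C/[CH:5]=[N:8]/C>>Brc1ccc([CH:1]=[O:7])cc1.C[CH2:5][NH:8]C`. The labels mark the atoms that take part, and we will call them by those labels throughout. On the left stands the alcohol `[OH:7][CH2:1]c1ccc(Br)cc1`. C1 carries O7, H1, a second hydrogen and a benzene ring, and O7 carries H7. The ring bears a bromine on the carbon opposite its side chain. Beside it stands the imine `C/[CH:5]=[N:8]/C`. C5 carries a methyl group and a hydrogen and is double-bonded to N8, and N8 carries a methyl group of its own. The step drawn here, read from left to right, is an uncatalysed transfer of two hydrogens from an alcohol to an imine.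

Now compare the two sides. In the aldehyde `[O:7]=[CH:1]c1ccc(Br)cc1`, C1 keeps its ring and one hydrogen, and H1 and H7 are gone from this molecule. In the amine `C[CH2:5][NH:8]C`, C5 holds the former H1 as well as its own hydrogen and methyl group, and N8 holds the former H7. The bromine and the methyl groups stand unchanged on both sides of the arrow. H1 thus travels from carbon to carbon, and H7 travels from oxygen to nitrogen. So H1-C5 and H7-N8 form, while H1-C1 and O7-H7 break. C1-O7 rises to a double bond, and C5-N8 drops to a single bond. That gives us something concrete to follow along the path.

To follow the atoms we need a measure and a scale. The bond orders are of Wiberg's kind, in the IAO basis. What follows is electronic energy at B3LYP-D3(BJ)/def2-SVP in the gas phase wherever nothing else is named, with each barrier counted from the complex of the two partners.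

Watch H7, between O7 and N8, and H1, between C1 and C5. At 5% of the stretch of the path in which the bonds change the electronic energy at B3LYP-D3(BJ)/def2-SVP in the gas phase is 17.5 kcal/mol above the complex of the two partners, with H1-C5 at 1.87 Å (bond order 0.05), H7-N8 at 1.58 Å (0.17), H1-C1 at 1.11 Å (0.87), O7-H7 at 1.00 Å (0.70).

Where does the transition state lie? The transition state comes at 41% of the stretch of the path in which the bonds change, and judged by how far the bond changes have come, the transition state is central.

How high does it stand? The calculation gives a barrier of 32.0 kcal/mol in electronic energy above the complex of the two partners at B3LYP-D3(BJ)/def2-SVP in the gas phase. Beside that number stands a barrier of 37.8 kcal/mol in electronic energy above the complex of the two partners at ωB97M-V/def2-TZVP//B3LYP-D3(BJ)/def2-SVP in the gas phase. The path has a single stage.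

Now look at H1-C5 and H7-N8, the bonds that form, and at H1-C1 and O7-H7, the bonds that break. At 73% of the stretch of the path in which the bonds change the electronic energy at B3LYP-D3(BJ)/def2-SVP in the gas phase is 14.6 kcal/mol above the complex of the two partners, with H1-C5 at 1.14 Å (bond order 0.81), H7-N8 at 1.02 Å (0.82), H1-C1 at 1.75 Å (0.11), O7-H7 at 1.67 Å (0.08). At 73% of that stretch the path is not yet at its end: the energy there lies 14.3 kcal/mol above the minimum at the product end of the path. The step carries a reaction energy of 0.3 kcal/mol in electronic energy between the minima at the two ends of the path at B3LYP-D3(BJ)/def2-SVP in the gas phase.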